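The bonds of this step change within the six-membered ring of the sultine `CC(C)C[C:5]1=[CH:2][CH2:4][O:7][S@:1](=O)[CH2:9]1`, which runs from C5 through C2, C4, O7, S1 and C9 and back to C5. The reaction as drawn is `CC(C)C[C:5]1=[CH:2][CH2:4][O:7][S@:1](=O)[CH2:9]1>>CC(C)C[C:5]([CH:2]=[CH2:4])=[CH2:9].O=[S:1]=[O:7]`. As drawn, from left to right, this step is a retro-hetero-Diels-Alder loss of sulfur dioxide from a sultine to a diene. In the reactant, C5 and C2 share the ring's carbon-carbon double bond; C5 carries the isobutyl group and C2 a single hydrogen. C4 and C9 are methylene carbons, each attached to a heteroatom of the ring: C4 to O7 and C9 to S1. S1 is a stereocentre, bonded to O7, to C9 and, by a double bond, to an exocyclic oxygen. Two bonds break, C9-S1 and C4-O7, and these are the two links between the carbon chain and the sulfur-oxygen unit. C9-C5 rises to a double bond, C2-C4 rises to a double bond, C5-C2 drops to a single bond, and O7-S1 rises to a double bond. The new species are an open-chain diene, `[CH2:4]=[CH:2][C:5](=[CH2:9])CC(C)C`, with methylene ends at C9 and C4, and sulfur dioxide, `O=[S:1]=[O:7]`, in which S1 bears two doubly bonded oxygens. The two barriers are taken from the reactant at its lowest located minimum; one level serves throughout, B3LYP-D3(BJ)/def2-SVP in the gas phase, for geometries and harmonic frequencies too; in this class one molecule passes through the saddle point. Zero-point energy is what a molecule's vibrations keep at absolute zero; a barrier takes in its change from starting point to saddle point. The electronic barrier of this step, 21.7 kcal/mol, becomes 19.7 kcal/mol with zero-point energy: the correction amounts to -2.0 kcal/mol. 324 steps counted for the class: a median correction of -1.7 kcal/mol, four in five between -1.9 kcal/mol and -1.5 kcal/mol; this step's correction lies under that range. To estimate a further step of this class, take 1.7 kcal/mol off its electronic barrier and expect to be within 0.2 kcal/mol, as for at least four in five counted steps. Applied here the rule yields 20.0 kcal/mol, the calculation 19.7 kcal/mol; that leaves 0.3 kcal/mol, which is outside the margin.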